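Notes to self on the fork in `CS[C:7]([CH2:4][CH2:8][CH:6]=[CH2:2])=[CH2:3]>>CS[C:7](=[CH2:4])[CH2:3][CH2:2][CH:6]=[CH2:8]`. Both paths start from the same molecule, `CS[C:7]([CH2:4][CH2:8][CH:6]=[CH2:2])=[CH2:3]`, and both end at `CS[C:7](=[CH2:4])[CH2:3][CH2:2][CH:6]=[CH2:8]`, which as a plain structure is the starting molecule again with the roles of the carbons swapped. The bonds that change are identical. C2-C3 forms between the two terminal methylene ends. C8-C4 breaks in the middle of the chain. C6-C8 and C4-C7 rise to double bonds, while C2-C6 and C7-C3 drop to single bonds. The methylthio group stands on C7 and stays there throughout. In both paths the reacting atoms form a ring of six atoms at the transition state. What differs is only the shape of that ring: one path goes by the name chair, the other by the name boat.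

Questions to carry through. How long are C2-C3 and C8-C4 at each saddle point? How far has each bond come? How high is each barrier from the common zero?

Chair path, geometry to begin with. The optimised saddle point shows lengths of 1.85 Å for C2-C3 and 1.82 Å for C8-C4 at the chair transition state. For how far the bonds have come I need a convention: bond orders are Wiberg bond orders in the IAO basis, at B3LYP-D3(BJ)/def2-SVP. On that scale C2-C3 has made 64% of its change in bond order at the chair transition state, and C8-C4 has made 34% of its change in bond order. As for the sequence, at the chair transition state, C8-C4 is less advanced than C2-C3.

Boat path, same questions. Its saddle point has lengths of 2.15 Å for C2-C3 and 2.12 Å for C8-C4 at the boat transition state. Here C2-C3 has made 45% of its change in bond order, and C8-C4 has made 52% of its change in bond order.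

Now the energies, and the convention for them: barriers are counted from the reactant at its lowest located minimum; unless something else is named they are given in electronic energy, in the gas phase, at ωB97M-V/def2-TZVP//B3LYP-D3(BJ)/def2-SVP. Reactant and product are the same plain structure, and the calculation has a reaction energy on the chair path of 0.0 kcal/mol in electronic energy between the separate, relaxed molecules of the two sides at ωB97M-V/def2-TZVP//B3LYP-D3(BJ)/def2-SVP in the gas phase. On where the saddle points lie along the way, the transition state is central in both paths.

The barriers from the common zero come next. In the calculation, going from the chair path to the boat path raises the barrier in electronic energy above the reactant at its lowest located minimum at ωB97M-V/def2-TZVP//B3LYP-D3(BJ)/def2-SVP in the gas phase by 7.6 kcal/mol, from 37.0 kcal/mol to 44.6 kcal/mol. The verdict: the chair path is favoured over the boat path, of the paths computed.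

What sets the two transition states apart? Take the forming bond as the opening item: C2-C3 at the chair transition state, 1.85 Å, is shorter than that bond at the boat transition state, 2.15 Å. In bond order terms, the share of its change in bond order that C2-C3 has made at the boat transition state, 45%, is smaller than that at the chair transition state, 64%. For the breaking bond, C8-C4 at the boat transition state, 2.12 Å, is longer than that bond at the chair transition state, 1.82 Å. Its progress, side by side: the share of its change in bond order that C8-C4 has made at the boat transition state, 52%, is larger than that at the chair transition state, 34%.

A check on the gap at the level of the geometries themselves: the barrier in electronic energy above the reactant at its lowest located minimum at B3LYP-D3(BJ)/def2-SVP in the gas phase on the boat path, 38.5 kcal/mol, is higher than that on the chair path, 31.8 kcal/mol.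

And the C8-C4 distance at the transition state against the barrier?

In this pair the lower barrier in electronic energy above the reactant at its lowest located minimum at ωB97M-V/def2-TZVP//B3LYP-D3(BJ)/def2-SVP in the gas phase goes with the shorter C8-C4 distance at the transition state.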